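Bonds to make and break in `COC[N:2]=[N+:8]=[N-:7].CS(=O)(=O)[C:1](C)=[CH2:6]>>COC[N:2]1[N:8]=[N:7][C@@:1](C)(S(C)(=O)=O)[CH2:6]1`: N2-C6 forms, N7-C1 forms, N2-N8 drops to a single bond, C6-C1 drops to a single bond, and no bond breaks outright as drawn. Two molecules go in. One is an azide, a chain of three nitrogens: N2 carries the methoxymethyl group through its methylene carbon, N8 in the middle has the formal plus charge, and terminal N7 has the formal minus charge. The other is an alkene with a bare methylene end, C6, bearing two hydrogens. Its other alkene carbon, C1, carries a methyl group and a methylsulfonyl group, with the sulfur bonded directly to C1. The sulfur has two oxygens and a methyl group of its own. The product holds one new ring of five atoms, three nitrogens and two carbons. The formal charges are gone from the azide nitrogens. N2 now has three bonds: to N8, to C6 and to the methoxymethyl group. C6 is a ring methylene, and C1 is a stereocentre with four different neighbours: N7, C6, the methyl group and the methylsulfonyl group.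

We have computed 35 reactions of this reaction's class ourselves and counted them into a card (the numbers of one class's reactions, counted together); as drawn, each of them is a 1,3-dipolar cycloaddition of an azide to an alkene; these reactions all pair an azide with 1,1-dicyanoethene or a 1,1-disubstituted alkene; of each the card counts the path that bonds the substituted carbon of the alkene to the terminal nitrogen of the azide. All energies here are electronic, at ωB97M-V/def2-TZVP//B3LYP-D3(BJ)/def2-SVP in the gas phase, and a barrier is measured from the separated molecules. Eight of ten barriers of the card lie between 15.1 kcal/mol and 22.0 kcal/mol; the median is 17.1 kcal/mol. With each member left out in turn, the median of the others misses its barrier by 2.6 kcal/mol on the mean and comes within two kcal/mol for 51% of them. The estimate for this reaction is 17.1 kcal/mol: the median of the members beside it. This reaction's calculated barrier is 16.2 kcal/mol. Among the card's barriers this one lies inside the span that holds eight of ten. At 0.9 kcal/mol too high, the estimate's miss is smaller than the card's mean error of 2.6 kcal/mol. At the saddle point, the card has N2-C6 between 1.92 Å and 2.16 Å in eight of ten reactions and estimates 2.04 Å; calculated: 2.10 Å; the card has N7-C1 between 2.17 Å and 2.38 Å in eight of ten reactions and estimates 2.27 Å; calculated: 2.23 Å. Of the two forming bonds, estimate and calculation have the same one as the longer: N7-C1.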